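Student: When the alcohol `C=C(C)CO` hands two hydrogens to `[H]/N=C\O`, where along the path does each hydrogen move, and how high is the climb?

Start with what the drawings show; the whole step is `[H]/[N:3]=[CH:6]\O.C=C(C)[CH2:7][OH:5]>>O[CH2:6][NH2:3].C=C(C)[CH:7]=[O:5]`. In the alcohol, C7 is a methylene carbon that carries H7 and the hydroxyl oxygen O5, and O5 carries H5. On its other side C7 is joined to an alkene carbon that bears a methyl group. In the other partner, C6 is doubly bonded to N3. C6 also carries a hydroxyl group, and N3 carries one hydrogen. Four bonds to hydrogen are involved. C6-H7 forms and N3-H5 forms, while C7-H7 breaks and H5-O5 breaks. Alongside that, C7-O5 rises to a double bond and C6-N3 drops to a single bond. The products are the aldehyde `C=C(C)[CH:7]=[O:5]`, whose new carbonyl group stands next to the alkene, and `[NH2:3][CH2:6]O`. The reacting atoms O5, C7, H7, C6, N3 and H5 form a ring of six atoms at the transition state.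

What would one expect from these structures alone? A forecaster who saw no number reasoned that the two hydrogens are not alike. The forecaster thought that moving H5 from oxygen to nitrogen should be the easy part and should make C6 readier to take up H7. It expected the transfer of H7 from carbon to carbon to be the hard part, since no metal or acid would be there to help. The break at oxygen was expected to come before the break at C7. The forecaster pictured no intermediate, so the whole change should be a single passage over one saddle. It judged the two sides to be close to balanced in energy, so the saddle should sit near the middle of the path. For an unassisted transfer of this kind it expected a high barrier.

Now the calculation, with two conventions set out beforehand. On energies, what follows is electronic energy at B3LYP-D3(BJ)/def2-SVP in the gas phase wherever nothing else is named, with each barrier counted from the complex of the two partners. On bonding, bond orders are Wiberg bond orders in the IAO basis and charges are IAO charges.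

Look at the reactant end and ask where H5 and H7 stand between their old and new neighbours: at 2% of the stretch of the path in which the bonds change the electronic energy at B3LYP-D3(BJ)/def2-SVP in the gas phase is 8.3 kcal/mol above the complex of the two partners, with C6-H7 at 2.05 Å (bond order 0.03), N3-H5 at 1.65 Å (0.14), C7-H7 at 1.12 Å (0.90), H5-O5 at 0.99 Å (0.73).

Next, turn to the top of the path. The transition state lies at 46% of the stretch of the path in which the bonds change. As to its position, the blind forecast that the transition state would be central holds: judged by how far the bond changes have come, the transition state is central. The climb to that point comes out as a barrier of 33.9 kcal/mol in electronic energy above the complex of the two partners at B3LYP-D3(BJ)/def2-SVP in the gas phase. On the same geometries a second method gives a barrier of 41.1 kcal/mol in electronic energy above the complex of the two partners at ωB97M-V/def2-TZVP//B3LYP-D3(BJ)/def2-SVP in the gas phase. The blind forecast of 34.0 kcal/mol for the barrier in electronic energy above the complex of the two partners at B3LYP-D3(BJ)/def2-SVP in the gas phase lies 0.1 kcal/mol over the calculated value and counts as a hit.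

How do the two hydrogens compare at the saddle? For the pair on H5, at the transition state, H5-O5 and N3-H5 are about equally far along, and for the pair on H7, at the transition state, C7-H7 and C6-H7 are about equally far along. Across the two breaking bonds, at the transition state, C7-H7 is less advanced than H5-O5. Regarding the sequence over the whole path, the blind forecast that H5-O5 would change before C7-H7 along the path has the numbers leaning for it: they put H5-O5 ahead at the transition state, though not by enough on every measure for a firm call. On the number of stages, the forecast that the path would run in one stage holds: along the path the bonds change in one stage.

Finally go to the product end and check the same four distances, now with both hydrogens at their new neighbours: at 99% of the stretch of the path in which the bonds change the electronic energy at B3LYP-D3(BJ)/def2-SVP in the gas phase is 13.0 kcal/mol above the complex of the two partners, with C6-H7 at 1.12 Å (bond order 0.88), N3-H5 at 1.02 Å (0.87), C7-H7 at 1.95 Å (0.05), H5-O5 at 1.86 Å (0.05).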